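The forecaster could see the drawn structures, the bonds that change, the level and the medium, and it could see no number from the calculation. That is where a synthetic chemist stands with a sketch on a notepad.

The step as drawn is `C=CC[N:1]=[N+:4]=[N-:6].CO[C:9](C)=[CH2:7]>>C=CC[N:1]1[N:4]=[N:6][C@@:9](C)(OC)[CH2:7]1`. As drawn, from left to right, this step is a 1,3-dipolar cycloaddition of an azide to an alkene. Partner A is `C=CC[N:1]=[N+:4]=[N-:6]`, which bears N1, N4 and N6, and partner B is `[CH2:7]=[C:9](C)OC`, which bears C7 and C9.

Reading the drawing, N1 carries the allyl group, C7 is the bare methylene end of partner B, and C9 carries a methyl group and a methoxy group. N1-C7 and N6-C9 form, and a ring of five atoms closes. N1-N4 and C7-C9 each drop to a single bond in the drawing, and the allyl double bond stays as it is.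

The forecaster reasoned that N6-C9 should be the longer of the two forming bonds at the transition state. It argued that the methyl and methoxy groups would get in the way at C9 and that oxygen donation would stabilise that carbon. It guessed a distance for each bond, with N1-C7 the shorter one. The forecaster concluded that the transition state should be central, since two sigma bonds would form from a neutral dipole and a stable alkene with moderate exothermicity. The forecaster pictured partner B as an electron-rich alkene, and it inferred a figure for the barrier above the complex of the two partners from that pairing with an azide.

Now to the optimised structures, beginning at the methylene end of partner B. The saddle point has an N1-C7 distance of 2.11 Å at the transition state. The forecast of 2.10 Å for N1-C7 was 0.01 Å too short, which counts as a hit. In the closed ring this bond stands at an N1-C7 distance of 1.45 Å at the product end of the path.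

The bond at the carbon with the methyl and methoxy groups comes next. The saddle point has an N6-C9 distance of 2.20 Å at the transition state. The forecast of 2.40 Å for N6-C9 was 0.20 Å too long. N6-C9 at the transition state, 2.20 Å, is longer than N1-C7, 2.11 Å. In the closed ring this bond stands at an N6-C9 distance of 1.50 Å at the product end of the path.

How far have the bonds come at that point, judged by something beyond distance? From here on, bond orders are Wiberg bond orders in the IAO basis and charges are IAO charges, at B3LYP-D3(BJ)/def2-SVP. The saddle point shows a bond order of 0.36 for N1-C7 at the transition state and a bond order of 0.32 for N6-C9. Within the partners, the old bonds stand at a bond order of 1.40 for N1-N4, a bond order of 1.45 for C7-C9 and a bond order of 2.06 for N4-N6. N1-C7 has made 36% of its change in bond order, and N6-C9 has made 34% of its change in bond order. On average the two forming bonds stand at 35% of their change in bond order. The blind forecast that the transition state would be central does not hold: the saddle point is early. Along the path the bonds change in one stage.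

Which way does charge run between the two partners? Partner B has given up 0.11 e of charge at the transition state, and partner A has taken up 0.11 e of charge at the transition state. At the methylene end the atom goes from -0.41 e on C7 at the reactant end of the path to -0.31 e on C7 at the transition state. On the azide side, the nitrogen that meets it goes from -0.30 e on N1 at the reactant end of the path to -0.21 e on N1 at the transition state.

What do the frontier orbitals of the separate partners look like? Partner A offers the HOMO of partner A at -7.1 eV at B3LYP-D3(BJ)/def2-SVP and the LUMO of partner A at -0.8 eV at B3LYP-D3(BJ)/def2-SVP. Partner B offers the HOMO of partner B at -6.1 eV at B3LYP-D3(BJ)/def2-SVP and the LUMO of partner B at 1.0 eV at B3LYP-D3(BJ)/def2-SVP. The gap from the HOMO of partner B to the LUMO of partner A at B3LYP-D3(BJ)/def2-SVP, 5.4 eV, is smaller than the gap from the HOMO of partner A to the LUMO of partner B at B3LYP-D3(BJ)/def2-SVP, 8.1 eV.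

That leaves the energy, which is what a chemist planning this step would ask about. The level is ωB97M-V/def2-TZVP//B3LYP-D3(BJ)/def2-SVP in the gas phase, the energies are given in electronic energy and a barrier is counted from the complex of the two partners, unless something else is named. Across the whole step the calculation gives a -24.3 kcal/mol reaction energy at ωB97M-V/def2-TZVP//B3LYP-D3(BJ)/def2-SVP in the gas phase, in electronic energy, between the minima at the two ends of the path. The climb to the saddle point comes out as a 30.8 kcal/mol barrier at ωB97M-V/def2-TZVP//B3LYP-D3(BJ)/def2-SVP in the gas phase, in electronic energy, above the complex of the two partners. The blind forecast of 18.0 kcal/mol for the barrier in electronic energy above the complex of the two partners at ωB97M-V/def2-TZVP//B3LYP-D3(BJ)/def2-SVP in the gas phase was 12.8 kcal/mol too low.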